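`CC(=O)[N-:3]/[N+:7](C)=[N:4]/C(F)(F)F.C[C:2]#[CH:1]>>CC(=O)[N:3]1[N:7](C)[N:4](C(F)(F)F)[CH:1]=[C:2]1C`

`CC(=O)[N-:3]/[N+:7](C)=[N:4]/C(F)(F)F.FC(F)(F)[C:2]#[CH:1]>>CC(=O)[N:3]1[N:7](C)[N:4](C(F)(F)F)[CH:1]=[C:2]1C(F)(F)F`

Each of the two reactions drawn here, read from left to right, is a 1,3-dipolar cycloaddition of an azimine to an alkyne.

The azimine is the same in the methyl member and in the trifluoromethyl member, and the same atoms react in each. This azimine is an open chain of three nitrogen atoms. The terminal atom N3 carries a formal negative charge and an acetyl group. The central atom N7 carries a formal positive charge and a methyl group. N7 is joined by a double bond to the other terminal atom, N4, which bears a trifluoromethyl group. The partner in each reaction is a terminal alkyne: C1 bears a hydrogen atom and is triply bonded to C2.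

Two bonds form in each reaction, N4-C1 and N3-C2, joining the ends of the nitrogen chain to the two alkyne carbons. N4-N7 drops to a single bond, and C1-C2 goes from a triple to a double bond. The one group that is changed stands on C2: the alkyne of the methyl member is propyne, with a methyl group there, and that of the trifluoromethyl member is trifluoropropyne, with a trifluoromethyl group there. In both members this group sits directly on an atom that gains a bond, N3-C2. Each product is a neutral ring of five atoms, N3, N7, N4, C1 and C2, with the acetyl, methyl and trifluoromethyl groups kept on its three nitrogen atoms. C1 keeps its hydrogen atom, and the varied group stays on C2.

The barriers are told in electronic energy, all of them at B3LYP-D3(BJ)/def2-SVP; each structure is the one optimised in the gas phase, and the solvent model is laid on it by a single point; gaps of 1.0 kcal/mol or less are left uncalled; for either member a barrier is the height above the separated molecules.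

For the methyl member the barrier in the gas phase is 7.3 kcal/mol, for the trifluoromethyl member it is 6.4 kcal/mol: the two lie 0.9 kcal/mol apart, too close to call.

The methyl member comes to a barrier of 9.5 kcal/mol in a conductor-like polarizable continuum model of toluene, the trifluoromethyl member to one of 7.8 kcal/mol: the two lie 1.7 kcal/mol apart, and the trifluoromethyl member has the lower barrier.

With the change of medium the methyl member's barrier moves by +2.2 kcal/mol and the trifluoromethyl member's by +1.4 kcal/mol: the gap (the trifluoromethyl member's barrier less the methyl member's) goes from -0.9 kcal/mol to -1.7 kcal/mol and so moves by 0.8 kcal/mol.

For the 532 pairs counted in this class, which 359 reactions make up, a gap moves by 0.6 kcal/mol in the median where a barrier moves by 2.0 kcal/mol (sizes alone), and by 1.2 kcal/mol or less in eight pairs of ten; the order that is called in the gas phase, in 355 pairs, stands in the conductor-like model of toluene in 325, is turned round in 2 and is too close to call in 28; this pair is one of those counted.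

With a further pair of the class in view, the estimate of the gap in the conductor-like model of toluene is the gap in the gas phase, to within 1.2 kcal/mol in eight cases of ten; against a gap's 0.6 kcal/mol, a barrier's own median move is 2.0 kcal/mol: twice as much or more; the 1.2 kcal/mol comes from the spread of the gaps' moves and holds nothing of the error of the continuum model.

This pair's own move of the gap, 0.8 kcal/mol, lies within the 1.2 kcal/mol of eight in ten; too close to call in the gas phase, the pair's order is called in the conductor-like model of toluene: the trifluoromethyl member has the lower barrier.

How often such an estimate holds was counted on some computed cases of the class; for further cases it may hold less often.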